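`[Ni:5]([Br:3])(<-[P:2](C)(C)C)[C@H:6](C(OC)=O)[CH2:4]c1cc(ccc1F)OCn1ccc(C(Nc2ccncc2)=O)n1`

A: The organic partner is an alkyl chain bound to Ni5 through C6, which bears a methyl ester and is bonded to C4. C4 carries H4 and a benzene ring with a fluorine on it, and an ether link joins that ring to a pyrazole, whose amide ends in a pyridine.

B: Show me the step.

A: Here it is: `[Ni:5]([Br:3])(<-[P:2](C)(C)C)[C@H:6](C(OC)=O)[CH2:4]c1cc(ccc1F)OCn1ccc(C(Nc2ccncc2)=O)n1>>[NiH:5]<-1(<-[P:2](C)(C)C)(<-[CH:6](C(=O)OC)=[CH:4]1c1c(ccc(OCn2ccc(n2)C(=O)Nc2ccncc2)c1)F)[Br:3]`

B: What sits on the metal?

A: In the starting complex Ni5 bears trimethylphosphine and bromide. At the start H4 and C4 are held by Ni5 in an agostic contact, which the drawing leaves out.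

B: And what happens to that alkyl?

A: The step is the loss of a beta hydrogen from a nickel alkyl to the metal. As the drawing has it, Ni5-H4 forms, and C4-H4 breaks; C4 joins Ni5 as part of the bound alkene.

B: Which method did the work?

A: The origin of both energies and geometries is OrbMol v2, which is a neural network potential. All three points were computed with paired spins, as a singlet.

B: How far did the work go, and how are the groups placed on the metal?

A: Only this step of the cycle was computed. On Ni5, C6 lies opposite P2 at the start and the former H4 opposite Br3 at the end; rearranged forms were left out.

B: The forecaster was given the structures, the type of step, the method and a remark on the start, and no number. The forecaster reasoned that the start was already prepared, with H4 beside Ni5, and that a short motion was enough: C4-H4 stretching, Ni5-H4 tightening and C6-C4 gaining double-bond character, all pointing to a low barrier. The forecaster took bromide to be a comfortable partner opposite the forming hydride, which avoided the costly placing of hydride opposite phosphine, while the phosphine kept the metal electron-rich for donating into the new alkene. The forecaster judged that the ester weakened the metal-carbon bond at the start and made the alkene a good acceptor, that the aryl group conjugated with the forming double bond, and that the fluorine and the remote arm mattered little. The forecaster still saw a carbon-hydrogen bond and a carbon-metal bond being traded for a metal-hydride bond and a bound alkene, and judged the step mildly uphill. The saddle was placed late, beside a flat region near the end, with Ni5-H4 there only slightly longer than a full hydride bond.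

A: What did the calculation find at the metal?

B: Ni5-H4 is 1.62 Å in the first minimum, 1.44 Å at the saddle and 1.42 Å in the second minimum. In the first minimum C4-H4 measures 1.22 Å. Ni5-C4 is 2.10 Å in the first minimum. No length is given for C4-H4 at the saddle point, where the method is less certain.

A: And the rest of the frame?

B: In the first minimum Ni5-C6 is 1.91 Å, at the saddle point 2.01 Å. C6-C4 stands at 1.40 Å in the transition state, against 1.48 Å in the first minimum and 1.37 Å in the second minimum. Ni5-P2 is 2.23 Å in the first minimum, 2.17 Å in the transition structure and 2.14 Å in the second minimum. Ni5-Br3 goes from 2.29 Å in the first minimum to 2.35 Å in the transition state and to 2.38 Å in the second minimum. At the end the two groups on the bound alkene stand on opposite sides of the double bond.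

A: What about the energies?

B: OrbMol v2 approximates ωB97M-V/def2-TZVPD, and a small network taught at that level on like steps corrected its electronic energies. The electronic energies include no zero-point energy, while a hydrogen moves in this step. Numbers mean gas-phase electronic energy, counted from the starting form. The step climbs a 3.6 kcal/mol barrier. One initial conformer underlies the barrier. Counted from the start, the final form is 2.0 kcal/mol higher.

A: How firm is the end of the step?

B: With zero-point energy the reverse barrier lies under one kcal/mol. In one direction, forward or back, the barrier lies near the method's error.

A: How did the forecast fare?

B: On the barrier the forecaster said 6.0 kcal/mol, which is 2.4 kcal/mol too high. On end minus start the forecaster gave 3.0 kcal/mol, which is 1.0 kcal/mol too high. On Ni5-H4 at the transition state the forecaster said 1.48 Å, which is 0.04 Å too long.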